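Notes for later me. Reactant end, every bond still as drawn on the left of the arrow: `Clc1ccc([N:2]=[N+:6]=[N-:7])cc1.CO[C:9](C)=[CH2:4]>>CO[C@:9]1(C)[N:7]=[N:6][N:2](c2ccc(Cl)cc2)[CH2:4]1`. The step drawn here, read from left to right, is a 1,3-dipolar cycloaddition of an azide to an alkene.

Take the azide `[N-:7]=[N+:6]=[N:2]c1ccc(Cl)cc1` atom by atom. N2 is the nitrogen bonded to the aromatic ring, which carries a chlorine opposite that position. N6 is the middle nitrogen and holds the formal plus charge. N7 is the terminal nitrogen and holds the formal minus charge. The alkene `[CH2:4]=[C:9](C)OC` has two distinct ends: C4 is the methylene end with its two hydrogens, and C9 bears a methoxy group and a methyl group.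

Now the right side of the arrow. In `CO[C@@:9]1(C)[CH2:4][N:2](c2ccc(Cl)cc2)[N:6]=[N:7]1`, N2 is bonded to C4 and N7 is bonded to C9, so two bonds form: N2-C4 and N7-C9. The terminal nitrogen goes to the substituted carbon, and the ring-bearing nitrogen goes to the methylene end. The drawn product has a five-membered ring of N2, N6, N7, C9 and C4. C4-C9 drops to a single bond. N2-N6 drops to a single bond as well. Between N6 and N7 the drawing shows a double bond on each side of the arrow. The formal charges of the azide are gone in the drawn product, and C9 now holds four different groups: methoxy, methyl, N7 and C4.

That is all the structures give. Two conventions for the rest of these notes: unless the sentence names something else, read every energy as electronic energy at B3LYP-D3(BJ)/def2-SVP in the gas phase and every barrier as measured from the complex of the two partners. Also, the bond orders are of Wiberg's kind, in the IAO basis.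

Where does the transition state lie? 41% of the stretch of the path in which the bonds change lies before the transition state. The bonds to watch there are N2-C4 and N7-C9: 41% of the way along the stretch of the path in which the bonds change, the electronic energy at B3LYP-D3(BJ)/def2-SVP in the gas phase lies 23.2 kcal/mol above the complex of the two partners; N2-C4 measures 2.14 Å (bond order 0.33), N7-C9 measures 2.18 Å (0.32).

How high is the barrier? The calculation gives a 23.2 kcal/mol barrier at B3LYP-D3(BJ)/def2-SVP in the gas phase, in electronic energy, above the complex of the two partners and, beside it, a 27.4 kcal/mol barrier at ωB97M-V/def2-TZVP//B3LYP-D3(BJ)/def2-SVP in the gas phase, in electronic energy, above the complex of the two partners.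

How far have the bond changes come at that saddle point? Judged by how far the bond changes have come at the transition state, 34% on average (under 40% early, over 60% late), the transition state is early; the per cent of the stretch says where it lies on the way, which is another measure. The path has a single stage.

Then back to N2-C4 and N7-C9: 98% of the way along the stretch of the path in which the bonds change, the electronic energy at B3LYP-D3(BJ)/def2-SVP in the gas phase lies 10.0 kcal/mol below the complex of the two partners; N2-C4 measures 1.57 Å (bond order 0.92), N7-C9 measures 1.59 Å (0.88).

The path goes on beyond the point at 98% of that stretch: the energy there is still 11.8 kcal/mol above the minimum at the product end of the path. The step has a reaction energy of -21.8 kcal/mol at B3LYP-D3(BJ)/def2-SVP in the gas phase, in electronic energy, between the minima at the two ends of the path.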